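`[H]/N=[CH:2]/[C:7](O)=[C:6]=C`

The bond to be made is C6-H2 and the bond to be broken is C2-H2 in `[H]/N=[CH:2]/[C:7](O)=[C:6]=C>>C=[CH:6][C:7](O)=[C:2]=N`: what does this step do to its atoms, and how high is its barrier? In this step a carbon-hydrogen bond forms, a carbon-hydrogen bond breaks, a carbon-carbon single bond becomes a double bond and a carbon-carbon double bond becomes a single bond; the steps of its class, steps that start from one molecule, taken from a public data set and computed anew, all share this pattern of bonds between the same elements. Membership goes by the changing bonds and by which of them share an atom, not by what else the molecule bears; the largest member has 8 non-hydrogen atoms. The reactant is an open-chain allene with a hydroxy group and an imine group on the same end carbon, C7. C7 bears the oxygen of the hydroxy group and no hydrogen. C2, the imine carbon, is joined to C7 by a single bond, bears H2 and stands in a double bond to a nitrogen that carries its own hydrogen. C6 is the central carbon of the allene: it bears no hydrogen and stands in double bonds to C7 and to a terminal methylene carbon. C2 and C6 are both bonded to C7 and have no bond to each other, and H2 passes from C2 to C6 across that gap. At the saddle point the reacting atoms H2, C2, C7 and C6 form a ring of four atoms. C7-C2 rises to a double bond, and C7-C6 drops to a single bond. The product is a ketenimine with a vinyl group on C7: C2 is the central carbon of its cumulated unit, and C6 is the vinyl carbon that bears the former H2. Geometries from B3LYP-D3(BJ)/def2-SVP; on them electronic energies in the gas phase, barriers from the minimum at the reactant end of the path. At B3LYP-D3(BJ)/def2-SVP this step's barrier is 60.8 kcal/mol, at ωB97M-V/def2-TZVP 65.5 kcal/mol: a move by +4.7 kcal/mol. The 194 steps of its class computed alike show +2.6 kcal/mol in the median for that change, eight of ten between +1.6 kcal/mol and +4.5 kcal/mol: this step lies over the upper end of that span. For a next step computed alike expect the barrier at ωB97M-V/def2-TZVP within 1.9 kcal/mol of its barrier at B3LYP-D3(BJ)/def2-SVP plus the class's median: the sum lay that near in eight of ten or more of the steps counted. This step's own barriers, 60.8 kcal/mol at B3LYP-D3(BJ)/def2-SVP and 65.5 kcal/mol at ωB97M-V/def2-TZVP, differ by 4.7 kcal/mol; with the median added the sum reads 63.4 kcal/mol and misses by 2.1 kcal/mol: outside the allowance. This step is itself among the 194 steps counted.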